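The groups on the reacting atoms can be read from the drawing of `CC(=O)/[CH:1]=[N+:3](/C)[O-:4].C/[CH:2]=[CH:7]/OC(F)(F)F>>CC(=O)[C@H:1]1[N:3](C)[O:4][C@@H:2](C)[C@@H:7]1OC(F)(F)F`. C1 carries an acetyl group and is doubly bonded to N3, which bears a methyl group and the formally negative O4. C2 carries a methyl group, and C7, its doubly bonded neighbour, carries a trifluoromethoxy group. The step drawn here, read from left to right, is a 1,3-dipolar cycloaddition of a nitrone to an alkene. The new bonds C1-C7 and O4-C2 close a five-membered ring of C1, N3, O4, C2 and C7. C1-N3 drops to a single bond, and so does C7-C2. The path treated here runs through an exo transition state, with the acetyl carbonyl group s-trans to the C1-N3 double bond. Endo and exo go by the alkene's methyl group here, and not by its ether group.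

The forecaster reasoned that the acetyl group would draw electron density out of the nitrone and lower its accepting orbital. The forecaster thought that the ether oxygen should push density onto C2. The forecaster judged that joining C1 to C7 would pair the orbital coefficients less favourably and expected the barrier to sit above that of a well-matched pairing. The forecaster expected two pi bonds turning into two sigma bonds to release energy, and it reasoned that the weak nitrogen-oxygen bond and the substituents on neighbouring ring atoms should trim that release.

For what comes next, unless the sentence names something else, read every energy as electronic energy at ωB97M-V/def2-TZVP on geometries from B3LYP-D3(BJ)/def2-SVP in the gas phase and every barrier as measured from the separated molecules. The calculation gives a barrier of 12.8 kcal/mol above the separated molecules, in electronic energy at ωB97M-V/def2-TZVP//B3LYP-D3(BJ)/def2-SVP in the gas phase. On the height of this climb, the blind forecast of 21.0 kcal/mol for the barrier in electronic energy above the separated molecules at ωB97M-V/def2-TZVP//B3LYP-D3(BJ)/def2-SVP in the gas phase proved 8.2 kcal/mol too high.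

The next kind of energy brings a barrier of 13.5 kcal/mol above the separated molecules, in electronic energy with zero-point energy at ωB97M-V/def2-TZVP//B3LYP-D3(BJ)/def2-SVP in the gas phase. The enthalpy of activation is the enthalpy of the saddle point minus the enthalpies of the separated molecules, thermal terms included. On that footing the step has a barrier of 13.1 kcal/mol above the separated molecules, in enthalpy at ωB97M-V/def2-TZVP//B3LYP-D3(BJ)/def2-SVP in the gas phase. Next stands a barrier of 26.7 kcal/mol above the separated molecules, in free energy (harmonic, 1 atm) at ωB97M-V/def2-TZVP//B3LYP-D3(BJ)/def2-SVP in the gas phase. The treatment of the low modes gives a barrier of 27.6 kcal/mol above the separated molecules, in free energy (low modes after Grimme, 1 atm) at ωB97M-V/def2-TZVP//B3LYP-D3(BJ)/def2-SVP in the gas phase. A change of standard state leads to a barrier of 24.8 kcal/mol above the separated molecules, in free energy (harmonic, 1 M) at ωB97M-V/def2-TZVP//B3LYP-D3(BJ)/def2-SVP in the gas phase and to a barrier of 25.7 kcal/mol above the separated molecules, in free energy (low modes after Grimme, 1 M) at ωB97M-V/def2-TZVP//B3LYP-D3(BJ)/def2-SVP in the gas phase.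

Turning to the level of theory, keeping the structures of the saddle point and of the minima on both sides as B3LYP-D3(BJ)/def2-SVP gave them, the barrier in electronic energy above the separated molecules in the gas phase is 9.0 kcal/mol at B3LYP-D3(BJ)/def2-SVP, 12.9 kcal/mol at PBE0-D3(BJ)/def2-TZVP, 10.5 kcal/mol at ωB97X-D/def2-SVP, 16.1 kcal/mol at ωB97X-D/def2-TZVP and 12.8 kcal/mol at ωB97M-V/def2-TZVP. Taken one at a time, set against B3LYP-D3(BJ)/def2-SVP, ωB97X-D/def2-SVP//B3LYP-D3(BJ)/def2-SVP raises the barrier, counted from the separated molecules, by 1.5 kcal/mol; both barriers are in electronic energy in the gas phase. In the same way, set against B3LYP-D3(BJ)/def2-SVP, ωB97X-D/def2-TZVP//B3LYP-D3(BJ)/def2-SVP raises the barrier, counted from the separated molecules, by 7.1 kcal/mol; both barriers are in electronic energy in the gas phase. Likewise, set against B3LYP-D3(BJ)/def2-SVP, PBE0-D3(BJ)/def2-TZVP//B3LYP-D3(BJ)/def2-SVP raises the barrier, counted from the separated molecules, by 3.9 kcal/mol; both barriers are in electronic energy in the gas phase.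

The path ends with a -29.3 kcal/mol reaction energy between the minima at the two ends of the path, in electronic energy at ωB97M-V/def2-TZVP//B3LYP-D3(BJ)/def2-SVP in the gas phase. The same two minima also show a -20.9 kcal/mol reaction energy between the minima at the two ends of the path, in electronic energy at B3LYP-D3(BJ)/def2-SVP in the gas phase. The two sides also have a -36.4 kcal/mol reaction energy between the separate, relaxed molecules of the two sides, in electronic energy at ωB97M-V/def2-TZVP//B3LYP-D3(BJ)/def2-SVP in the gas phase. The blind forecast of -23.0 kcal/mol for the reaction energy in electronic energy between the separate, relaxed molecules of the two sides at ωB97M-V/def2-TZVP//B3LYP-D3(BJ)/def2-SVP in the gas phase proved 13.4 kcal/mol too high.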